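`C1CC1[N+:6](=[CH2:9])[O-:1].c1cc(C[C:2]#[CH:3])co1`

The ring of atoms in which the bonds change has five members: C9, N6, O1, C2 and C3. The step as drawn is `C1CC1[N+:6](=[CH2:9])[O-:1].c1cc(C[C:2]#[CH:3])co1>>c1cc(C[C:2]2=[CH:3][CH2:9][N:6](C3CC3)[O:1]2)co1`. As drawn, from left to right, this step is a 1,3-dipolar cycloaddition of a nitrone to an alkyne.

Three of those atoms come from the nitrone `[CH2:9]=[N+:6]([O-:1])C1CC1`: the methylene carbon C9, the nitrogen N6 and the oxygen O1. N6 bears the formal positive charge and a cyclopropyl group, O1 bears the formal negative charge, and C9 is joined to N6 by a double bond. The other two atoms come from the alkyne `[CH:3]#[C:2]Cc1ccoc1`: C3 is the terminal carbon with its hydrogen, and C2 is the inner carbon, which bears a methylene link to a furan ring. Two bonds form, C9-C3 and O1-C2, and these close the ring, so the two ends of the three-atom chain of the nitrone span the two alkyne carbons. C9-N6 drops to a single bond. The triple bond C3-C2 is drawn as a double bond in the product `[CH:3]1=[C:2](Cc2ccoc2)[O:1][N:6](C2CC2)[CH2:9]1`. In that molecule the five-membered ring carries the cyclopropyl group on N6 and the methylene link to the furan ring on C2, and neither formal charge remains.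

The bond orders are of Wiberg's kind, in the IAO basis. Three matters remain open from the drawing alone: where the transition state lies on the path, how high it stands, and how far the bond changes have come there. The path can now be followed from the reactant end. What follows is electronic energy at B3LYP-D3(BJ)/def2-SVP in the gas phase, with each barrier counted from the complex of the two partners, wherever nothing else is named.

The contacts to watch are those between C9 and C3 and between O1 and C2. 4% into the stretch of the path in which the bonds change, the electronic energy at B3LYP-D3(BJ)/def2-SVP in the gas phase stands at 6.7 kcal/mol above the complex of the two partners; C9-C3 is 2.63 Å long (bond order 0.06), O1-C2 is 2.52 Å long (0.06).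

Where does the transition state lie? The transition state comes at 39% of the stretch of the path in which the bonds change. What separates C9 from C3, and O1 from C2, at that point? 39% into the stretch of the path in which the bonds change, the electronic energy at B3LYP-D3(BJ)/def2-SVP in the gas phase stands at 15.5 kcal/mol above the complex of the two partners; C9-C3 is 2.13 Å long (bond order 0.38), O1-C2 is 2.18 Å long (0.28).

How high is the barrier? The calculation finds a barrier that comes to 15.5 kcal/mol above the complex of the two partners, in electronic energy at B3LYP-D3(BJ)/def2-SVP in the gas phase. Beside it stands a barrier that comes to 18.6 kcal/mol above the complex of the two partners, in electronic energy at ωB97M-V/def2-TZVP//B3LYP-D3(BJ)/def2-SVP in the gas phase.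

How far have the bond changes come at the transition state? Judged by how far the bond changes have come at the transition state, 32% on average (under 40% early, over 60% late), the transition state is early; the per cent of the stretch says where it lies on the way, which is another measure. The path has a single stage.

Beyond the saddle point, the atoms to look at are again C9, C3, O1 and C2. 96% into the stretch of the path in which the bonds change, the electronic energy at B3LYP-D3(BJ)/def2-SVP in the gas phase stands at 31.7 kcal/mol below the complex of the two partners; C9-C3 is 1.55 Å long (bond order 0.98), O1-C2 is 1.50 Å long (0.93). From the point at 96% of that stretch the energy has 9.5 kcal/mol yet to fall to the minimum at the product end of the path. The step shows a -41.2 kcal/mol reaction energy between the minima at the two ends of the path, in electronic energy at B3LYP-D3(BJ)/def2-SVP in the gas phase.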